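How high is the barrier of this step, and which of its numbers should I quote?

Let us begin with the structures as drawn: `C[S@:8](=[O:3])[CH2:4][CH2:7]c1ccncc1>>C[S:8][OH:3].c1cc([CH:7]=[CH2:4])ccn1`. The sulfur S8 carries a methyl group and the oxygen O3, and it is bonded to the methylene carbon C4. C4 is joined to C7, which bears the pyridine ring and the hydrogen H7. Reading across, H7-O3 forms, and H7-C7 and C4-S8 break. C7-C4 rises to a double bond, and S8-O3 drops to a single bond.

The step drawn here, read from left to right, is a sulfoxide syn elimination.

From these structures one would expect H7 to move to O3 in one motion as C4-S8 stretches. The forecaster expected negative charge on C7 to spread into the pyridine ring, and that should ease the barrier. It thought the sulfinyl oxygen a weak base, and that should hold the barrier up. The forecaster expected the whole step to be uphill in electronic energy. The forecaster reasoned that the bond lost on sulfur would not be fully repaid, and that conjugation of the new vinyl group with the ring would help.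

Now let us take the numbers one at a time. Energies are given in electronic energy at ωB97M-V/def2-TZVP//B3LYP-D3(BJ)/def2-SVP in the gas phase, unless something else is named, and a barrier is counted from the reactant at its lowest located minimum. The step then faces a 33.1 kcal/mol barrier in electronic energy above the reactant at its lowest located minimum at ωB97M-V/def2-TZVP//B3LYP-D3(BJ)/def2-SVP in the gas phase. The blind forecast of 28.0 kcal/mol for the barrier in electronic energy above the reactant at its lowest located minimum at ωB97M-V/def2-TZVP//B3LYP-D3(BJ)/def2-SVP in the gas phase was 5.1 kcal/mol too low.

Zero-point energy is the next term. Next comes a 28.9 kcal/mol barrier in electronic energy with zero-point energy above the reactant at its lowest located minimum at ωB97M-V/def2-TZVP//B3LYP-D3(BJ)/def2-SVP in the gas phase.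

The enthalpy of activation is the heat content of the saddle point minus that of the reactant, with the zero-point and thermal energies of both included. In enthalpy, the step shows a 28.9 kcal/mol barrier in enthalpy above the reactant at its lowest located minimum at ωB97M-V/def2-TZVP//B3LYP-D3(BJ)/def2-SVP in the gas phase.

Free energy comes after that. The harmonic treatment gives a 28.8 kcal/mol barrier in free energy (harmonic, 1 atm) above the reactant at its lowest located minimum at ωB97M-V/def2-TZVP//B3LYP-D3(BJ)/def2-SVP in the gas phase. The treatment of the low modes gives a 28.9 kcal/mol barrier in free energy (low modes after Grimme, 1 atm) above the reactant at its lowest located minimum at ωB97M-V/def2-TZVP//B3LYP-D3(BJ)/def2-SVP in the gas phase. The standard state is the remaining choice. Here the harmonic treatment has a 28.8 kcal/mol barrier in free energy (harmonic, 1 M) above the reactant at its lowest located minimum at ωB97M-V/def2-TZVP//B3LYP-D3(BJ)/def2-SVP in the gas phase, and the low-mode treatment has a 28.9 kcal/mol barrier in free energy (low modes after Grimme, 1 M) above the reactant at its lowest located minimum at ωB97M-V/def2-TZVP//B3LYP-D3(BJ)/def2-SVP in the gas phase.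

Where else can the count begin? The path itself offers another starting point, and the calculation has a 31.3 kcal/mol barrier in electronic energy above the minimum at the reactant end of the path at ωB97M-V/def2-TZVP//B3LYP-D3(BJ)/def2-SVP in the gas phase.

Now let us see where the step leads. The calculation has a reaction energy of 1.5 kcal/mol in electronic energy between the minima at the two ends of the path at B3LYP-D3(BJ)/def2-SVP in the gas phase. The path shows a reaction energy of 11.1 kcal/mol in electronic energy between the minima at the two ends of the path at ωB97M-V/def2-TZVP//B3LYP-D3(BJ)/def2-SVP in the gas phase. The two sides show a reaction energy of 18.2 kcal/mol in electronic energy between the separate, relaxed molecules of the two sides at ωB97M-V/def2-TZVP//B3LYP-D3(BJ)/def2-SVP in the gas phase. The blind forecast of 6.0 kcal/mol for the reaction energy in electronic energy between the separate, relaxed molecules of the two sides at ωB97M-V/def2-TZVP//B3LYP-D3(BJ)/def2-SVP in the gas phase was 12.2 kcal/mol too low.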